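`O=C(c1ccc[c:8](-[c:9]2[n:7][o:2][c:1](=O)[o:6]2)c1)C(F)(F)F`

You have a benzene ring with two groups on it, meta to each other: a trifluoroacetyl group, which is a ketone carbon bearing a trifluoromethyl group, and at ring carbon C8 a dioxazolone ring, attached through its carbon C9. Written out, the step is `O=C(c1ccc[c:8](-[c:9]2[n:7][o:2][c:1](=O)[o:6]2)c1)C(F)(F)F>>O=C(c1ccc[c:8]([N:7]=[C:9]=[O:6])c1)C(F)(F)F.O=[C:1]=[O:2]`. The step drawn here, read from left to right, is a loss of carbon dioxide from a dioxazolone to an isocyanate (the Lossen type).

What is the reactant built from? The dioxazolone is a five-membered ring of two carbons, two oxygens and one nitrogen. Go round it by its labels: C9 carries a double bond to N7, N7 is bonded to O2, O2 to C1, C1 to O6, and O6 to C9. C1 also carries a carbonyl oxygen outside the ring. Does any labelled atom bear a hydrogen? None does.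

What stands on the product side? Two molecules. One is the isocyanate `[O:6]=[C:9]=[N:7][c:8]1cccc(C(=O)C(F)(F)F)c1`, where N7 sits directly on the benzene ring at C8, and C9 stands between N7 and O6 with a double bond to each. The other is carbon dioxide, `O=[C:1]=[O:2]`, built from C1, O2 and the carbonyl oxygen of the reactant. The five-membered ring is gone on this side.

Which bond is new? C8-N7 forms. On the left of the arrow C8 carries a carbon, on the right a nitrogen. Which bonds are gone? C8-C9 breaks, N7-O2 breaks and C1-O6 breaks. C9-O6 rises to a double bond, and O2-C1 rises to a double bond.

Both levels are run on one set of geometries, from B3LYP-D3(BJ)/def2-SVP; the comparison is of electronic energies in the gas phase; reaction energies are differences between the separate, relaxed molecules of the two sides. This step's reaction energy is -45.7 kcal/mol at B3LYP/def2-SVP and -42.1 kcal/mol at B3LYP-D3(BJ)/def2-SVP: a shift of +3.6 kcal/mol. Over 256 counted steps of this class, the shift has its median at +3.5 kcal/mol; +3.2 kcal/mol to +4.2 kcal/mol holds eight of ten; this step, one of those counted, lies inside that span. On a further step of the class, its reaction energy at B3LYP/def2-SVP plus 3.5 kcal/mol stands for the one at B3LYP-D3(BJ)/def2-SVP, give or take 0.7 kcal/mol, as far as that span reaches from the median; what the margin covers is the shift's spread among the counted steps, not the error of either level. On this step: -45.7 kcal/mol plus 3.5 kcal/mol gives -42.2 kcal/mol; at B3LYP-D3(BJ)/def2-SVP the calculation gives -42.1 kcal/mol, a gap of 0.1 kcal/mol, inside the margin.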